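What can be read off the drawings before any energy is known? The diene `[CH2:6]=[CH:8]/[CH:9]=[CH:4]/Cl` carries a chlorine on C4, and its other terminus, C6, is a bare methylene end. In the alkene partner `O=C/[CH:7]=[CH:3]/C(F)(F)F`, C7 bears the aldehyde group and C3 the trifluoromethyl group. Two bonds form, C6-C7 and C4-C3, and the reacting atoms make a ring of six at an exo saddle point, with the aldehyde carbonyl group s-cis to the reacting double bond beside it. In the product the chlorine and the trifluoromethyl group stand on neighbouring ring carbons.

How high should the climb be? The forecaster reasoned that the aldehyde and the trifluoromethyl group both pull down the empty orbital of the alkene. It thought the chlorinated diene to be no generous partner, so the orbital gap would stay wider than with an alkoxy or alkyl diene. The exo approach was expected to cost something extra. For the reaction energy the forecaster argued that two pi bonds are traded for two sigma bonds, and that the neighbouring substituents should take away some of the gain.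

Before any number, the convention has to be fixed: the level is ωB97M-V/def2-TZVP//B3LYP-D3(BJ)/def2-SVP in the gas phase and the energies are given in electronic energy, unless something else is named; a barrier is counted from the separated molecules. On those terms the saddle point stands as a 16.8 kcal/mol barrier in electronic energy above the separated molecules at ωB97M-V/def2-TZVP//B3LYP-D3(BJ)/def2-SVP in the gas phase. The blind forecast of 22.0 kcal/mol for the barrier in electronic energy above the separated molecules at ωB97M-V/def2-TZVP//B3LYP-D3(BJ)/def2-SVP in the gas phase was 5.2 kcal/mol too high. As for the product side, the blind forecast of -35.0 kcal/mol for the reaction energy in electronic energy between the separate, relaxed molecules of the two sides at ωB97M-V/def2-TZVP//B3LYP-D3(BJ)/def2-SVP in the gas phase was 11.6 kcal/mol too high.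

Which kind of energy is meant? Zero-point energy is the vibrational energy that a molecule keeps even in its lowest state. With it included, going from electronic energy to electronic energy with zero-point energy at B3LYP-D3(BJ)/def2-SVP in the gas phase raises the barrier, counted from the separated molecules, by 1.9 kcal/mol. Next, going from electronic energy to enthalpy at B3LYP-D3(BJ)/def2-SVP in the gas phase moves the barrier, counted from the separated molecules, by 0.9 kcal/mol, which counts as about the same. The free energy is another matter, and the calculation finds a 32.7 kcal/mol barrier in free energy (harmonic, 1 atm) above the separated molecules at ωB97M-V/def2-TZVP//B3LYP-D3(BJ)/def2-SVP in the gas phase. Treating the low modes differently yields a 33.2 kcal/mol barrier in free energy (low modes after Grimme, 1 atm) above the separated molecules at ωB97M-V/def2-TZVP//B3LYP-D3(BJ)/def2-SVP in the gas phase, and changing the standard state as well leaves a 31.3 kcal/mol barrier in free energy (low modes after Grimme, 1 M) above the separated molecules at ωB97M-V/def2-TZVP//B3LYP-D3(BJ)/def2-SVP in the gas phase.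

What does the choice of level do to the same geometries? Side by side, keeping the structures of the saddle point and of the minima on both sides as B3LYP-D3(BJ)/def2-SVP gave them, the barrier in electronic energy above the separated molecules in the gas phase is 9.0 kcal/mol at B3LYP-D3(BJ)/def2-SVP, 15.1 kcal/mol at B3LYP-D3(BJ)/def2-TZVP, 11.2 kcal/mol at M06-2X/6-31G(d), 13.6 kcal/mol at ωB97X-D/def2-SVP and 16.8 kcal/mol at ωB97M-V/def2-TZVP. The basis set alone has its own entry: in electronic energy in the gas phase, the change from B3LYP-D3(BJ)/def2-SVP to B3LYP-D3(BJ)/def2-TZVP//B3LYP-D3(BJ)/def2-SVP raises the barrier, counted from the separated molecules, by 6.0 kcal/mol.

And a surrounding medium? For the polar case, going from the gas phase to the SMD (solvation model based on density) continuum model of acetonitrile at B3LYP-D3(BJ)/def2-SVP, in electronic energy, moves the barrier, counted from the separated molecules, by 1.0 kcal/mol, which counts as about the same. For the other one, going from the gas phase to the SMD (solvation model based on density) continuum model of toluene at B3LYP-D3(BJ)/def2-SVP, in electronic energy, moves the barrier, counted from the separated molecules, by 0.8 kcal/mol, which counts as about the same.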